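The groups around the reacting atoms can be read from `FC(F)(F)c1ccc(/[CH:3]=[S+:9]/[O-:2])cc1.FC(F)(F)[C:6]#[CH:4]>>FC(F)(F)c1ccc([C@@H:3]2[S:9][O:2][C:6](C(F)(F)F)=[CH:4]2)cc1`. C3 carries one hydrogen and an aryl ring, and that ring bears a trifluoromethyl group para to C3. C3 is doubly bonded to S9, which carries a formal positive charge and a single bond to O2, the atom with the formal negative charge. Three atoms in a row, C3, S9 and O2, thus make up the reacting part of this partner, and its end atoms are C3 and O2. The other partner is a three-carbon alkyne: C4 is the terminal carbon with its hydrogen, and C6 is the inner carbon of the triple bond, with a trifluoromethyl group directly on it.

The product shows how the partners are joined. C3 is bonded to C4 and O2 to C6, so C3-C4 and O2-C6 are the two new bonds, and a five-membered ring closes, running C3, S9, O2, C6, C4. Of the two ways of joining this alkyne to the three-atom unit, the one drawn puts the terminal carbon on C3 and the substituted carbon on O2. C4 keeps its hydrogen, and the trifluoromethyl group on C6 now stands on a ring carbon bonded to oxygen. C3-S9 drops to a single bond, and C4-C6, a triple bond in the reactant, is a double bond in the ring. S9 is bonded to C3 and O2 alone, and the formal charges are gone. C3 now bears hydrogen, the aryl ring, S9 and C4, four different groups, so it is a stereocentre, drawn in one configuration. Both C3-C4 and O2-C6 form in the same step, and at its saddle point the reacting atoms form a ring of five atoms.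

What the drawings leave open is how high the barrier to this ring closure lies. Each number in a solvent rests on single points at the gas-phase geometries, in electronic energy at B3LYP-D3(BJ)/def2-SVP, and is set against the gas phase; the barrier is counted from the complex of the two partners; up to 0.5 kcal/mol counts as about the same. For the closure of the ring the calculation finds a barrier of 13.1 kcal/mol in the gas phase. Acetonitrile raises the barrier by 1.4 kcal/mol in the conductor-like model and raises it by 0.9 kcal/mol in SMD. Toluene raises the barrier by 0.8 kcal/mol in the conductor-like model and raises it by 0.4 kcal/mol in SMD: the second counts as about the same as in the gas phase. Acetonitrile leaves the barrier 0.6 kcal/mol above where toluene leaves it, both in the conductor-like model. By charge is meant the IAO charge. The labelled atoms are C3, S9 and O2 of the partner with the aryl ring and C4 and C6 of the alkyne, and at them C3-C4 and O2-C6 form, C3-S9 drops to a single bond and C4-C6 drops to a double bond. At the transition state the labelled atoms bear 0.37 e less charge, signs aside, than at the reactant end of the path. Of every 100 steps computed alike whose labelled atoms bear over 0.10 e less charge, signs aside, at the transition state, acetonitrile in the conductor-like model lowers the barrier in 31, leaves it about the same in 36 and raises it in 33: this step is one of the 33 with the higher barrier; in SMD acetonitrile raises this step's barrier.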